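Here is the problem as it is set. You are given the fragmentation `C[C:8](=O)[CH:6](C)[CH2:2][N:5](C)[CH3:3]>>C[CH:6]=[CH2:2].C[N:5]=[CH2:3].C[CH:8]=O`, in which one reactant gives three products. How high is the barrier, and what is the reaction energy? Energies are given in electronic energy at B3LYP-D3/TZVP in the gas phase, unless something else is named, and a barrier is counted from the reactant as the data set optimised it on its own. The energies are the RGD1 data set's own, at B3LYP-D3/TZVP; the set assigned the saddle point to this reaction with a trained classifier and reports no path followed from it at a DFT level; bond orders and charges are ours, at B3LYP-D3(BJ)/def2-SVP on the data set's geometries.

Now the solution, and you begin with the drawn structures. What is bonded to what? In the reactant, H3 sits on C3, a methyl carbon on the nitrogen N5. N5 is bonded to the methylene carbon C2, C2 to C6, and C6 to the carbonyl carbon C8. Count these atoms and you have six, so the reacting atoms can close a ring of six at the saddle point.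

Which bonds change? Compare the reactant with the three products. C8-H3 forms. C3-H3 breaks, C2-N5 breaks, and C6-C8 breaks. C3-N5 rises to a double bond in the imine, and C6-C2 rises to a double bond in propene. The oxygen is drawn doubly bonded to C8 on both sides, with a ketone in the reactant and acetaldehyde among the products.

What would you guess with no computer at hand? The forecaster pictured the step as a hydride handed from the carbon beside nitrogen to the carbonyl carbon. The forecaster judged that this donor and this acceptor were reasonably matched. It reasoned that two strong sigma bonds would have to give way in the same step as the hydrogen transfer, so the barrier should be large but not extreme. The forecaster expected the hydrogen to sit roughly equally distant from its two carbons at the saddle point, and it expected the bond from C6 to C8 to be strongly stretched there.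

How high is the climb? The calculation gives an 83.3 kcal/mol barrier in electronic energy at B3LYP-D3/TZVP in the gas phase (above the reactant as the data set optimised it on its own). On that figure, the blind forecast of 60.0 kcal/mol for the barrier in electronic energy at B3LYP-D3/TZVP in the gas phase (above the reactant as the data set optimised it on its own) came out 23.3 kcal/mol too low.

Where is the hydrogen at the saddle point? The calculation places it so that C8-H3 at the transition state, 1.15 Å, is shorter than C3-H3, 1.75 Å. For the new bond to hydrogen, the blind forecast of 1.40 Å for C8-H3 at the transition state came out 0.25 Å too long.

What about the carbon-carbon bond that is given up? The calculation gives C6-C8 at 2.26 Å, and beside it C2-N5 at 1.76 Å. On the carbon-carbon distance, the forecast of 2.15 Å for C6-C8 came out 0.11 Å too short, which counts as a hit.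

Lengths are one measure, and you can also ask how far each bond has come in bond order. A word on the scheme: the charges are IAO charges and the bond orders are of Wiberg's kind, in the IAO basis, at B3LYP-D3(BJ)/def2-SVP on the data set's geometries. For the hydrogen transfer, C8-H3 stands at 85% of its change in bond order at the transition state, and C3-H3 stands at 84% of its change in bond order. For the two skeletal bonds, C6-C8 stands at 67% of its change in bond order, and C2-N5 stands at 40% of its change in bond order. The two bonds that gain double-bond character appear as C3-N5 with a bond order of 1.61 and C6-C2 with a bond order of 1.29. Over the ring as a whole, on average the four forming and breaking bonds stand at 69% of their change in bond order, and the transition state is late.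

What do the three products cost? Between the two sides the calculation gives a reaction energy of 39.7 kcal/mol in electronic energy at B3LYP-D3/TZVP in the gas phase (between the molecules of the two sides, each as the data set optimised it on its own). For the way back, it gives a reverse barrier of 43.5 kcal/mol in electronic energy at B3LYP-D3/TZVP in the gas phase (above the separate products, each as the data set optimised it on its own).

In short: a barrier of 83.3 kcal/mol in electronic energy at B3LYP-D3/TZVP in the gas phase (above the reactant as the data set optimised it on its own); a reaction energy of 39.7 kcal/mol in electronic energy at B3LYP-D3/TZVP in the gas phase (between the molecules of the two sides, each as the data set optimised it on its own).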